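Look at the reactant with me, `CO[C:2](=O)[CH2:4]/[CH:5]=[CH:6]\N`. C2 is the carbonyl carbon of a methyl ester group, and it hangs on the methylene carbon C4. C4 is joined to C5, C5 is double-bonded to C6, and C6 carries an amino group. Now look at the product, `CO[C:2](=O)[CH:5]1[CH:6](N)[CH2:4]1`. You see a ring of three carbons, C4, C5 and C6, with the ester group on C5 and the amino group still on C6. What has to happen to get there? C5-C2 forms, C6-C4 forms, C4-C2 breaks, and C5-C6 drops to a single bond. The ester group moves over by one carbon, and the carbon it leaves closes the ring.

What would one expect from the drawing alone? The forecaster reasoned that the amino nitrogen on C6 pushes electron density through the double bond onto C5. It reasoned that C5 would therefore attack the ester carbon C2, so that this attack should open the events. The forecaster thought that C2 could not keep its old partner once it had a new one, so that C4-C2 should give way next. It expected C4 to close onto C6 only once C4-C2 was largely gone. The forecaster pictured an acyl shift and then a ring closure passing over one saddle, that is, a path that would run in two stages. It expected a costly climb, since a cramped shift, separated charge and a small ring would all have to be paid for. The forecaster judged that the saddle should lie past the midpoint toward the product, because the shift would be largely done there.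

Now walk the path. Two conventions for what comes: the level is B3LYP-D3(BJ)/def2-SVP in the gas phase and the energies are given in electronic energy, unless something else is named; a barrier is counted from the minimum at the reactant end of the path. And by bond order is meant the Wiberg bond order in the IAO basis.

Where does the saddle point sit? In the calculation the transition state comes at 46% of the stretch of the path in which the bonds change. Its reacting atoms form a ring of four atoms, C2, C4, C5 and C6. On its position, the blind forecast that the transition state would be late does not hold: judged by how far the bond changes have come, the transition state is central.

Take a point close to it and look at all three bonds that form or break: at 51% of the stretch of the path in which the bonds change the electronic energy at B3LYP-D3(BJ)/def2-SVP in the gas phase is 74.4 kcal/mol above the minimum at the reactant end of the path, with C5-C2 at 1.48 Å (bond order 0.93), C6-C4 at 2.31 Å (0.32), C4-C2 at 1.81 Å (0.51). Which bond moves when? As for the sequence, along the path C5-C2 changes before C6-C4, and along the path C5-C2 changes before C4-C2. For the other pair, the breaking bond against the ring-closing bond, the blind forecast that C4-C2 would change before C6-C4 along the path has the numbers leaning its way: they put C4-C2 ahead, though not by enough on every measure for a firm call. The forecast that the path would run in two stages does not hold: the path runs in one stage.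

How high is the top? The path's own summit corresponds to a barrier in electronic energy above the minimum at the reactant end of the path at B3LYP-D3(BJ)/def2-SVP in the gas phase that comes to 75.1 kcal/mol. On the same geometries, the second level yields a barrier in electronic energy above the minimum at the reactant end of the path at ωB97M-V/def2-TZVP//B3LYP-D3(BJ)/def2-SVP in the gas phase that comes to 76.6 kcal/mol. Regarding the height, the blind forecast of 50.0 kcal/mol for the barrier in electronic energy above the minimum at the reactant end of the path at B3LYP-D3(BJ)/def2-SVP in the gas phase came out 25.1 kcal/mol too low.

What remains is the closing of the three-membered ring, so turn your eye to C4 and C6 at the product end of the stretch, where at 99% of the stretch of the path in which the bonds change the electronic energy at B3LYP-D3(BJ)/def2-SVP in the gas phase is 29.8 kcal/mol above the minimum at the reactant end of the path, with C5-C2 at 1.48 Å (bond order 0.99), C6-C4 at 1.72 Å (0.86), C4-C2 at 2.36 Å (0.04).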